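The reactant end of the path holds two partners, the nitrile sulfide `CCC(=O)c1cccc(C#[N+][S-])c1` and the alkyne `C#C`. The step as drawn, with its reacting atoms labelled, is `CCC(=O)c1cccc([C:2]#[N+:6][S-:3])c1.[CH:9]#[CH:8]>>CCC(=O)c1cccc(-[c:2]2[n:6][s:3][cH:8][cH:9]2)c1`. The step drawn here, read from left to right, is a 1,3-dipolar cycloaddition of a nitrile sulfide to an alkyne.

In the nitrile sulfide, C2 stands between the benzene ring and N6, and a triple bond joins C2 to N6. N6 carries a formal positive charge and the terminal S3 a formal negative one, and S3 is bonded to N6 alone. The benzene ring also carries a propanoyl group, meta to C2, and the drawing changes no bond of that group. The alkyne consists of two carbons, C8 and C9, joined by a triple bond, each with one hydrogen.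

Reading across the arrow, C2 bonds to C9 and S3 bonds to C8, and these two bonds, C2-C9 and S3-C8, are the ones that form. No bond is drawn as breaking: N6 remains bonded to C2 and S3, and C8 remains bonded to C9. The product `CCC(=O)c1cccc(-[c:2]2[cH:9][cH:8][s:3][n:6]2)c1` carries a five-membered ring with nitrogen bonded to sulfur, attached through one of its carbons to the benzene ring. C2-N6 and C9-C8, triple as drawn on the left, are ring bonds on the right.

For the energies, what follows is electronic energy at B3LYP-D3(BJ)/def2-SVP in the gas phase wherever nothing else is named, with each barrier counted from the complex of the two partners. For the bonds, the bond orders are of Wiberg's kind, in the IAO basis.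

Where on the path does the transition state lie? The transition state lies at 22% of the stretch of the path in which the bonds change. Judged by how far the bond changes have come, the transition state is early.

How high is that point? The calculation gives a 13.6 kcal/mol barrier in electronic energy above the complex of the two partners at B3LYP-D3(BJ)/def2-SVP in the gas phase. Beside that figure stands a 15.6 kcal/mol barrier in electronic energy above the complex of the two partners at ωB97M-V/def2-TZVP//B3LYP-D3(BJ)/def2-SVP in the gas phase. The path has a single stage.

The atoms to watch are C2 and C9 on one side of the new ring, S3 and C8 on the other. At 25% of the stretch of the path in which the bonds change the electronic energy at B3LYP-D3(BJ)/def2-SVP in the gas phase is 13.5 kcal/mol above the complex of the two partners, with C2-C9 at 2.23 Å (bond order 0.29), S3-C8 at 2.76 Å (0.26).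

What lengths and bond orders do C2-C9 and S3-C8 have beyond the transition state? At 74% of the stretch of the path in which the bonds change the electronic energy at B3LYP-D3(BJ)/def2-SVP in the gas phase is 39.0 kcal/mol below the complex of the two partners, with C2-C9 at 1.54 Å (bond order 1.06), S3-C8 at 2.25 Å (0.91). At 74% of that stretch the path is not yet at its end: the energy there lies 37.4 kcal/mol above the minimum at the product end of the path. The calculation assigns the step a reaction energy in electronic energy between the minima at the two ends of the path at B3LYP-D3(BJ)/def2-SVP in the gas phase that comes to -76.4 kcal/mol.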